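The forecaster could see the drawn structures, the list of bonds that change, and the method to be used; it could see no energy, no distance and no bond order. The structures are these: partner A is `C[OH:7]`, which bears H7 and O7, and partner B is `[H]/[N:4]=[N:6]/[CH:1](C)[CH3:2]`, which bears C1, C2, N4 and N6. The labelled reaction is `[H]/[N:4]=[N:6]/[CH:1](C)[CH3:2].C[OH:7]>>C[O:7][CH:1](C)[N:6]([NH2:4])[CH3:2]`. In partner B, N4 carries a hydrogen atom and is doubly bonded to N6, and N6 carries the secondary carbon C1, to which the methyl carbon C2 is attached. In the product the methyl carbon sits on N6, the methoxy oxygen sits on C1, and the hydroxyl hydrogen has moved to N4. Read as bonds, this means that N4-H7, C1-O7 and C2-N6 are the new bonds, while O7-H7 and C1-C2 are lost. The double bond between the two nitrogen atoms is drawn as a single bond in the product.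

The forecaster reasoned that a methyl shift from carbon to nitrogen and an addition of the alcohol would have to share a single transition state. It argued that the carbon-carbon bond to be broken should be costly, since it joins two saturated carbon atoms and, as the forecaster mistakenly supposed, nothing in the drawing activates it; the bond is in fact in an allylic-type position beside the nitrogen-nitrogen double bond. The migrating methyl group was expected to pass through a bridged arrangement of three centres, since it has no lone pair of its own to help. Some relief was expected from the lone pairs on nitrogen and from the oxygen lone pair adding to C1 as the methyl group leaves. The forecaster thought that passing the proton to N4 would also help. The forecaster judged that these compensations could not hide the cost of stretching an alkyl-alkyl bond, and it expected a very high barrier above the weakly bound complex. For the geometry, the forecaster pictured the methyl group as advanced on its way, and it expected C1-C2 to be stretched beyond a normal single bond while still bridged toward N6. The proton transfer was thought to be the easy component, so the hydrogen was expected to lie roughly midway between O7 and N4. The forecaster concluded that the transition state would be central, since the skeleton should be heavily rearranged while the oxygen-carbon bond should still be forming.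

Now the computed saddle point. The reacting atoms form a ring of six atoms there, and the structure has a single imaginary frequency of 843i cm-1. The methyl migration is taken up at the bond that breaks: the optimised structure starts from a C1-C2 distance of 1.53 Å at the reactant end of the path and shows a C1-C2 distance of 2.04 Å at the transition state. The forecast of 2.10 Å for C1-C2 is 0.06 Å longer than the calculated value and counts as a hit. At the receiving nitrogen the same geometry has a C2-N6 distance of 1.99 Å, and at the oxygen end a C1-O7 distance of 2.09 Å. The proton is located by two distances, an O7-H7 distance of 1.48 Å and an N4-H7 distance of 1.12 Å. On the position of the proton, the forecast of 1.35 Å for N4-H7 is 0.23 Å longer than the calculated value.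

How far each bond has come is counted in bond orders; by bond order is meant the Wiberg bond order in the IAO basis, by charge the IAO charge, at B3LYP-D3(BJ)/def2-SVP. For the proton relay, O7-H7 has covered 71% of the way to its product bond order at the transition state, and N4-H7 has covered 69% of the way to its product bond order. For the heavy atoms, C1-C2 has covered 64% of the way to its product bond order, whereas C2-N6 has covered 41% of the way to its product bond order and C1-O7 has covered 33% of the way to its product bond order. Over the whole set, the several forming and breaking bonds have made 56% of their change in bond order on average, and the analysis assigns a synchronicity of 0.83 at the transition state. As to where the saddle point lies between the two ends, the blind forecast that the transition state would be central holds: the transition state is central.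

The energies remain; energies are given in electronic energy at ωB97M-V/def2-TZVP//B3LYP-D3(BJ)/def2-SVP in the gas phase, unless something else is named, and a barrier is counted from the complex of the two partners. The two minima are separated by a 0.4 kcal/mol reaction energy in electronic energy between the minima at the two ends of the path at ωB97M-V/def2-TZVP//B3LYP-D3(BJ)/def2-SVP in the gas phase. A split of the climb into its parts is available from the separated molecules: the 60.8 kcal/mol of electronic energy to distort partner A, the 76.2 kcal/mol of electronic energy to distort partner B and the electronic interaction energy of -63.4 kcal/mol between them add up to the barrier of 73.6 kcal/mol in electronic energy above the separated molecules at B3LYP-D3(BJ)/def2-SVP in the gas phase. From the complex, the calculation finds a barrier of 89.6 kcal/mol in electronic energy above the complex of the two partners at ωB97M-V/def2-TZVP//B3LYP-D3(BJ)/def2-SVP in the gas phase. The blind forecast of 65.0 kcal/mol for the barrier in electronic energy above the complex of the two partners at ωB97M-V/def2-TZVP//B3LYP-D3(BJ)/def2-SVP in the gas phase lies 24.6 kcal/mol under the calculated value.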